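`CC(=O)[C:6]12O[N:4]1[C:9](N)=[CH:2]2`

Student: How high is the barrier for opening this bicycle to the five-membered ring, and how far does the number depend on the level that is named with it?

Tutor: Begin with the bonds. Only one bond is cut as drawn, C6-N4, which breaks. In the starting structure `CC(=O)[C:6]12O[N:4]1[C:9](N)=[CH:2]2` C6 and N4 are joined directly, and the oxygen atom bridges them, so these three atoms make a three-membered ring. C6, C2, C9 and N4 make a four-membered ring that shares the same C6-N4 edge. C6 also carries the acetyl group, and C9 carries the amino group. Take the shared edge away and the two small rings merge into one ring of five atoms: C6, the oxygen, N4, C9 and C2. That is the product `CC(=O)[c:6]1o[n:4][c:9](N)[cH:2]1`. The double bond C9-C2 of the starting structure drops to a single bond in a localised drawing of the product, while C6-C2 and C9-N4 each gain double-bond character. No new bond forms between atoms that were unconnected.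

So the step is one cut and a rearrangement of the bonds around it. What does the cut cost, and what is given back once the five-membered ring is there? To speak of energies we need a convention: energies are given in electronic energy at B3LYP-D3(BJ)/def2-SVP in the gas phase, unless something else is named, and a barrier is counted from the minimum at the reactant end of the path. The saddle point and the minima on both sides were optimised at that level, and the other two levels are single points on those structures.

For the cost of the cut, the barrier in electronic energy above the minimum at the reactant end of the path in the gas phase, always with the saddle point and the minima on both sides as optimised at B3LYP-D3(BJ)/def2-SVP, comes to 21.6 kcal/mol at B3LYP-D3(BJ)/def2-SVP, 25.0 kcal/mol at M06-2X/def2-TZVP and 23.9 kcal/mol at ωB97M-V/def2-TZVP. How large is each shift against the geometry's own level? Taking the two others in turn, in electronic energy in the gas phase, the change from B3LYP-D3(BJ)/def2-SVP to M06-2X/def2-TZVP//B3LYP-D3(BJ)/def2-SVP raises the barrier, counted from the minimum at the reactant end of the path, by 3.4 kcal/mol. For the next one, in electronic energy in the gas phase, the change from B3LYP-D3(BJ)/def2-SVP to ωB97M-V/def2-TZVP//B3LYP-D3(BJ)/def2-SVP raises the barrier, counted from the minimum at the reactant end of the path, by 2.3 kcal/mol.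

Now the other end of the path. The geometry's own level yields a reaction energy in electronic energy between the minima at the two ends of the path at B3LYP-D3(BJ)/def2-SVP in the gas phase that comes to -72.5 kcal/mol. The first single point has a reaction energy in electronic energy between the minima at the two ends of the path at M06-2X/def2-TZVP//B3LYP-D3(BJ)/def2-SVP in the gas phase that comes to -66.8 kcal/mol. The second single point comes with a reaction energy in electronic energy between the minima at the two ends of the path at ωB97M-V/def2-TZVP//B3LYP-D3(BJ)/def2-SVP in the gas phase that comes to -66.9 kcal/mol.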